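`C[S@@:1]([CH2:5][C:8](c1ccccc1Cl)=[CH2:9])=[O:4]`

Labels C9, O4, C5 and S1 mark the bonds to be made and broken: `C[S@@:1]([CH2:5][C:8](c1ccccc1Cl)=[CH2:9])=[O:4]>>C[S:1][O:4][CH2:9][C:8](c1ccccc1Cl)=[CH2:5]`. The step drawn here, read from left to right, is a [2,3]-sigmatropic rearrangement of an allylic sulfoxide or selenoxide (the Mislow-Evans type).

The new bond on the product side is C9-O4, and the bond that is gone is C5-S1. The left side is `[CH2:9]=[C:8]([CH2:5][S@:1](C)=[O:4])c1ccccc1Cl`, an allylic sulfoxide. Its S1 carries a methyl group, the methylene carbon C5 and the oxygen O4, which is drawn with a double bond to S1 and has no other partner. S1 is drawn as a stereocentre with a defined configuration. C5 is bonded to C8, and C8 is doubly bonded to the methylene end C9. C8 also carries a phenyl ring with a chlorine on the ring carbon next to the point of attachment. The right side is `[CH2:5]=[C:8]([CH2:9][O:4][S:1]C)c1ccccc1Cl`, a sulfenate ester. Its S1 has two single bonds, one to the methyl carbon and one to O4, and the drawing marks no stereocentre there. O4 links S1 to C9, which is now a methylene carbon singly bonded to C8. S1-O4 drops to a single bond. C9-C8 drops to a single bond, and C8-C5 rises to a double bond, with C5 as the new methylene end.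

Only the level of the energy changes: the geometries are those of B3LYP-D3(BJ)/def2-SVP; the comparison is of electronic energies in the gas phase; each reaction energy is taken between the reactant and the product, each at its lowest located minimum. This step's reaction energy is -8.7 kcal/mol at B3LYP-D3(BJ)/def2-SVP and 3.1 kcal/mol at B3LYP-D3(BJ)/def2-TZVP; the shift is +11.8 kcal/mol; the reaction energy's sign turns between the two levels. Within the class, over 139 counted steps, the same change of level shifts the reaction energy by +11.6 kcal/mol in the median, by +6.5 kcal/mol to +13.0 kcal/mol in eight of ten; this step, one of those counted, lies inside that span. For a further step in this class, the class's rule gives its reaction energy at B3LYP-D3(BJ)/def2-TZVP as the one at B3LYP-D3(BJ)/def2-SVP plus 11.6 kcal/mol; the margin is 5.1 kcal/mol (how far the span above reaches from its median); the margin is on the shift between the two levels alone, not on how accurate either level is. Applied to this step, the rule turns -8.7 kcal/mol into 2.9 kcal/mol (plus 11.6 kcal/mol), against 3.1 kcal/mol at B3LYP-D3(BJ)/def2-TZVP; the difference, 0.2 kcal/mol, is inside the margin.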